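In `O=S(=O)(c1ccccc1)[CH:4]=[N+:2]=[N-:8].C/[CH:3]=[CH:9]\C=O>>C[C@@H:3]1[C@H:4](S(=O)(=O)c2ccccc2)[N:2]=[N:8][C@@H:9]1C=O`, C4 carries a phenylsulfonyl group and one hydrogen, with N2 and N8 attached to it as a chain that ends at N8. In the other molecule, C3 and C9 are joined by a double bond; C3 bears a methyl group and C9 bears an aldehyde group. Read across the arrow, C4-C3 forms and N8-C9 forms, and these new bonds close a ring of five atoms. C4-N2 drops to a single bond, and C3-C9 drops to a single bond. The step drawn here, read from left to right, is a 1,3-dipolar cycloaddition of a diazo compound to an alkene. In the transition state in question, the aldehyde's carbonyl group is s-cis to the reacting C3-C9 double bond.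

How high is the saddle point between these structures? Which of several correct numbers deserves the name of barrier, and how does that number respond when the kind of energy, the level of theory or the medium is changed? What follows is electronic energy at ωB97M-V/def2-TZVP on geometries from B3LYP-D3(BJ)/def2-SVP in the gas phase wherever nothing else is named, with each barrier counted from the separated molecules. The calculation gives the step a 16.0 kcal/mol barrier in electronic energy above the separated molecules at ωB97M-V/def2-TZVP//B3LYP-D3(BJ)/def2-SVP in the gas phase.

The kinds of energy can now be taken in turn, all for one saddle point. Zero-point energy comes in as a 17.7 kcal/mol barrier in electronic energy with zero-point energy above the separated molecules at ωB97M-V/def2-TZVP//B3LYP-D3(BJ)/def2-SVP in the gas phase. Enthalpy appears as a 16.9 kcal/mol barrier in enthalpy above the separated molecules at ωB97M-V/def2-TZVP//B3LYP-D3(BJ)/def2-SVP in the gas phase. The free energy of activation is the difference in Gibbs free energy between the transition state and the separated reactants at a given temperature and standard state. The harmonic treatment yields a 32.3 kcal/mol barrier in free energy (harmonic, 1 atm) above the separated molecules at ωB97M-V/def2-TZVP//B3LYP-D3(BJ)/def2-SVP in the gas phase. A separate treatment of the low modes yields a 32.5 kcal/mol barrier in free energy (low modes after Grimme, 1 atm) above the separated molecules at ωB97M-V/def2-TZVP//B3LYP-D3(BJ)/def2-SVP in the gas phase. The other standard state brings a 30.4 kcal/mol barrier in free energy (harmonic, 1 M) above the separated molecules at ωB97M-V/def2-TZVP//B3LYP-D3(BJ)/def2-SVP in the gas phase, and alongside it a 30.6 kcal/mol barrier in free energy (low modes after Grimme, 1 M) above the separated molecules at ωB97M-V/def2-TZVP//B3LYP-D3(BJ)/def2-SVP in the gas phase.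

The geometries can stay fixed while the level of theory changes. On the geometries optimised at B3LYP-D3(BJ)/def2-SVP, the saddle point's and those of the minima on both sides, the barrier in electronic energy above the separated molecules in the gas phase comes to 8.5 kcal/mol at B3LYP-D3(BJ)/def2-SVP, 12.8 kcal/mol at M06-2X/6-311+G(d,p), 12.6 kcal/mol at M06-2X/6-31G(d), 9.2 kcal/mol at PBE0-D3(BJ)/def2-SVP and 16.0 kcal/mol at ωB97M-V/def2-TZVP. How far does each level stand from the one used for the optimisation? Set against B3LYP-D3(BJ)/def2-SVP, M06-2X/6-311+G(d,p)//B3LYP-D3(BJ)/def2-SVP raises the barrier, counted from the separated molecules, by 4.3 kcal/mol, both in electronic energy in the gas phase, and set against B3LYP-D3(BJ)/def2-SVP, M06-2X/6-31G(d)//B3LYP-D3(BJ)/def2-SVP raises the barrier, counted from the separated molecules, by 4.1 kcal/mol, both in electronic energy in the gas phase. For the remaining level, set against B3LYP-D3(BJ)/def2-SVP, PBE0-D3(BJ)/def2-SVP//B3LYP-D3(BJ)/def2-SVP moves the barrier, counted from the separated molecules, by 0.8 kcal/mol, which counts as about the same, both in electronic energy in the gas phase.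

Two solvents, each in two continuum models, stand beside the gas phase. Going from the gas phase to a conductor-like polarizable continuum model of acetonitrile at B3LYP-D3(BJ)/def2-SVP, in electronic energy, raises the barrier, counted from the separated molecules, by 1.6 kcal/mol, and going from the gas phase to the SMD (solvation model based on density) continuum model of acetonitrile at B3LYP-D3(BJ)/def2-SVP, in electronic energy, moves the barrier, counted from the separated molecules, by 0.7 kcal/mol, which counts as about the same. Going from the gas phase to a conductor-like polarizable continuum model of toluene at B3LYP-D3(BJ)/def2-SVP, in electronic energy, moves the barrier, counted from the separated molecules, by 0.9 kcal/mol, which counts as about the same, and going from the gas phase to the SMD (solvation model based on density) continuum model of toluene at B3LYP-D3(BJ)/def2-SVP, in electronic energy, moves the barrier, counted from the separated molecules, by 0.9 kcal/mol, which counts as about the same.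

Where does the step lead? The optimisation level gives a -21.6 kcal/mol reaction energy in electronic energy between the minima at the two ends of the path at B3LYP-D3(BJ)/def2-SVP in the gas phase. The path ends with a -27.2 kcal/mol reaction energy in electronic energy between the minima at the two ends of the path at ωB97M-V/def2-TZVP//B3LYP-D3(BJ)/def2-SVP in the gas phase.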